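The forecaster had the structures, the bonds that change and the question to go on; it had none of the numbers of the calculation. It looked at this reaction: `CO[C:3](=O)[CH-:9]S(C)(=O)=O.C[C:5](C)=[CH:6][CH:2]=[O:7]>>CO[C:3](=O)[C@@H:9](S(C)(=O)=O)[C:5](C)(C)/[CH:6]=[CH:2]\[O-:7]`. The step drawn here, read from left to right, is a conjugate addition to an unsaturated carbonyl compound. Partner A is `CO[C:3](=O)[CH-:9]S(C)(=O)=O`, which bears C3 and C9, and partner B is `C[C:5](C)=[CH:6][CH:2]=[O:7]`, which bears C2, C5, C6 and O7.

What do the drawings show? C9 carries the negative charge and stands between C3 of the ester group and the methylsulfonyl group. C5 bears two methyl groups and is double-bonded to C6, and C6 is joined to the aldehyde carbon C2, which bears O7. C9-C5 forms. C5-C6 drops to a single bond, C6-C2 rises to a double bond, and C2-O7 drops to a single bond, with the negative charge now on O7.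

How high should the climb be? The forecaster reasoned that the ester and the methylsulfonyl group on C9 would leave a weak nucleophile. It expected the two methyl groups on C5 to obstruct the approach and to make that carbon electron-richer. It thought that building a quaternary centre at C5 would cost energy. The forecaster argued that O7 would take up the negative charge well, and that the surrounding medium would screen it. The forecaster concluded that the hindrance and the weak nucleophile would raise the barrier, and that the ready home for the charge would keep it within reach.

Where should the saddle point lie between the two ends? The forecaster reasoned that a weak nucleophile and an obstructed carbon would demand a good deal of bond formation. It expected the enolate to be substantially formed by then and C5 to be pyramidalizing. It reasoned that one well-stabilized anion would give way to another of equal stabilization, which is mistaken: the starting carbanion, between the ester and the methylsulfonyl group, is better stabilized than the aldehyde enolate. The forecaster concluded that the transition state should be central. The forecaster argued that C9-C5 should then be short beside additions to open and highly electrophilic acceptors.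

What does the calculation say of the height? Energies are given in electronic energy at ωB97M-V/def2-TZVP//B3LYP-D3(BJ)/ma-def2-SVP (with p functions on hydrogen) in a conductor-like polarizable continuum model of dimethyl sulfoxide, unless something else is named, and a barrier is counted from the complex of the two partners; the geometries were optimised in that medium too. The path has a single stage, and its saddle point has a single imaginary frequency of 275i cm-1. With the saddle point and the minima on both sides kept as optimised at B3LYP-D3(BJ)/ma-def2-SVP (with p functions on hydrogen), the barrier in electronic energy above the complex of the two partners in a conductor-like polarizable continuum model of dimethyl sulfoxide comes to 11.3 kcal/mol at B3LYP-D3(BJ)/ma-def2-SVP (with p functions on hydrogen), 13.1 kcal/mol at B3LYP-D3(BJ)/def2-TZVP, 11.6 kcal/mol at PBE0-D3(BJ)/def2-TZVP, 15.5 kcal/mol at ωB97X-D/def2-TZVP and 14.2 kcal/mol at ωB97M-V/def2-TZVP. The blind forecast of 15.0 kcal/mol for the barrier in electronic energy above the complex of the two partners at ωB97M-V/def2-TZVP//B3LYP-D3(BJ)/ma-def2-SVP (with p functions on hydrogen) in a conductor-like polarizable continuum model of dimethyl sulfoxide was 0.8 kcal/mol too high, which counts as a hit.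

And the far end of the path? It comes with a 1.3 kcal/mol reaction energy in electronic energy between the minima at the two ends of the path at ωB97M-V/def2-TZVP//B3LYP-D3(BJ)/ma-def2-SVP (with p functions on hydrogen) in a conductor-like polarizable continuum model of dimethyl sulfoxide.

What part does the medium play in the height? Going from the gas phase to a conductor-like polarizable continuum model of dimethyl sulfoxide at B3LYP-D3(BJ)/ma-def2-SVP (with p functions on hydrogen), both on the geometries optimised in a conductor-like polarizable continuum model of dimethyl sulfoxide, in electronic energy, raises the barrier, counted from the separated molecules, by 10.5 kcal/mol.

Which partner pays for reaching the saddle point? The electronic distortion energy of partner B at B3LYP-D3(BJ)/ma-def2-SVP (with p functions on hydrogen) in a conductor-like polarizable continuum model of dimethyl sulfoxide, 20.3 kcal/mol, is larger than that of partner A, 5.0 kcal/mol. Against that stands an electronic interaction energy of -16.8 kcal/mol between the two distorted partners at the transition state at B3LYP-D3(BJ)/ma-def2-SVP (with p functions on hydrogen) in a conductor-like polarizable continuum model of dimethyl sulfoxide.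

And the frontier orbitals of the two partners? The gap from the HOMO of partner A to the LUMO of partner B at B3LYP-D3(BJ)/ma-def2-SVP (with p functions on hydrogen), 3.7 eV, is smaller than the gap from the HOMO of partner B to the LUMO of partner A at B3LYP-D3(BJ)/ma-def2-SVP (with p functions on hydrogen), 7.5 eV. The bond orders are of Wiberg's kind, in the IAO basis and the charges are IAO charges, at B3LYP-D3(BJ)/ma-def2-SVP (with p functions on hydrogen). Partner A has given up 0.50 e of charge at the transition state, and partner B has taken up 0.50 e of charge at the transition state.

How long is the forming bond at the saddle point? The optimised structure has C9-C5 measuring 2.08 Å at the transition state. The forecast of 2.10 Å for C9-C5 was 0.02 Å too long, which counts as a hit.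

How far have the bonds come there? The structure shows C9-C5 with a bond order of 0.49, with C5-C6 with a bond order of 1.27 and C6-C2 with a bond order of 1.42. Beside them stand C2-O7 with a bond order of 1.49 and C3-C9 with a bond order of 1.11. C9-C5 stands at 53% of its change in bond order. As for the place of the saddle point on the path, the blind forecast that the transition state would be central holds: the saddle point is central.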